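The groups on and next to the reacting atoms can be read straight from the labelled reaction: `CN(C)C(=O)[C@@H:2]([CH3:8])[N+:4](C)(C)[O-:6]>>CN(C)C(=O)[CH:2]=[CH2:8].C[N:4](C)[OH:6]`. The step drawn here, read from left to right, is a Cope elimination.

The reactant `[CH3:8][C@H:2](C(=O)N(C)C)[N+:4](C)(C)[O-:6]` is one molecule, neutral overall, that carries two formal charges side by side. N4 bears a plus charge and O6, bonded to it, bears a minus charge, so the molecule is an amine oxide. Besides O6, N4 holds two methyl groups, and its fourth bond goes to C2. As drawn, C2 is a stereocentre with four different neighbours: N4, one hydrogen, the methyl carbon C8 and the carbonyl carbon of a dimethylamide group. C8 is joined to C2 and carries three hydrogens, one of them named H8. The oxygen O6 and the hydrogen H8 therefore sit on opposite ends of the chain that runs through N4, C2 and C8.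

Four bonds change between these named atoms, all in the same step. H8-C8 breaks. C2-N4 breaks. H8-O6 forms. C8-C2 rises to a double bond. The bonds of the dimethylamide group stay as drawn on both sides. In the transition state the amide carbonyl group is s-cis to the forming C8-C2 double bond.

Two neutral molecules come out. In `[CH2:8]=[CH:2]C(=O)N(C)C` the new double bond joins C2, now bearing one hydrogen and the dimethylamide group, to C8, now bearing two hydrogens, and the stereocentre is gone. In `C[N:4](C)[OH:6]` the nitrogen N4 keeps its two methyl groups, and O6 now bears the former H8, with both formal charges gone.

Barriers from the reactant at its lowest located minimum, in electronic energy, in the gas phase, on geometries optimised at B3LYP-D3(BJ)/def2-SVP.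

17.5 kcal/mol at B3LYP-D3(BJ)/def2-SVP, 28.6 kcal/mol at ωB97M-V/def2-TZVP: this step's barrier moves by +11.1 kcal/mol between the two.

Among the 58 steps of its class computed alike the median move is +9.1 kcal/mol; between +4.8 kcal/mol and +12.4 kcal/mol lie eight of ten: this step lies inside that span.

The barrier at B3LYP-D3(BJ)/def2-SVP with the class's median added came within 4.3 kcal/mol of the barrier at ωB97M-V/def2-TZVP in eight of ten or more of these steps: allow for as much on a next step of the class.

This step's own sum, 26.6 kcal/mol, misses its barrier at ωB97M-V/def2-TZVP by 2.0 kcal/mol: within the allowance.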